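What is the barrier of the step `CC(=O)O[C:1]1=[CH:7][C@H:2](C)[S:5](=O)(=O)[CH2:8]1>>CC(=O)O[C:1](/[CH:7]=[CH:2]\C)=[CH2:8].O=[S:5]=O`, and how does its value vary with the kind of energy and the starting point of the count?

The reactant is a five-membered ring. Sulfur S5 bears two oxygens and is bonded to C2 and C8. C2 carries a methyl group and stands next to C7. C8 is a methylene group next to C1, and C1 carries the ester group through its oxygen and a double bond to C7. Across the arrow, C2-S5 and C8-S5 break, C2-C7 rises to a double bond, C1-C8 rises to a double bond, and C7-C1 drops to a single bond.

The step drawn here, read from left to right, is a cheletropic loss of sulfur dioxide from a 3-sulfolene to a diene.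

The forecaster reasoned that alkyl substitution would stabilise the developing radical-like character at C2. The methyl and ester groups should therefore trim the barrier somewhat. The forecaster reasoned that breaking two carbon-sulfur bonds would be only partly repaid by one new pi bond and the conjugation. It expected the step to run uphill in electronic energy.

Energies are given in electronic energy at ωB97M-V/def2-TZVP//B3LYP-D3(BJ)/def2-SVP in the gas phase, unless something else is named, and a barrier is counted from the reactant at its lowest located minimum. The climb to the saddle point comes out as a 37.4 kcal/mol barrier in electronic energy above the reactant at its lowest located minimum at ωB97M-V/def2-TZVP//B3LYP-D3(BJ)/def2-SVP in the gas phase. The blind forecast of 32.0 kcal/mol for the barrier in electronic energy above the reactant at its lowest located minimum at ωB97M-V/def2-TZVP//B3LYP-D3(BJ)/def2-SVP in the gas phase was 5.4 kcal/mol too low.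

The answer now depends on the kind of energy. The first correction concerns the zero-point vibrations. Going from electronic energy to electronic energy with zero-point energy at B3LYP-D3(BJ)/def2-SVP in the gas phase lowers the barrier, counted from the reactant at its lowest located minimum, by 2.3 kcal/mol.

The enthalpy of activation is the difference in enthalpy between the saddle point and the reactant, the heat taken up in reaching the saddle point at constant pressure. For this step the calculation arrives at a 35.6 kcal/mol barrier in enthalpy above the reactant at its lowest located minimum at ωB97M-V/def2-TZVP//B3LYP-D3(BJ)/def2-SVP in the gas phase.

The next correction brings in the temperature-weighted terms. Going from electronic energy to free energy (harmonic, 1 atm) at B3LYP-D3(BJ)/def2-SVP in the gas phase lowers the barrier, counted from the reactant at its lowest located minimum, by 3.3 kcal/mol. The step then stands at a 34.2 kcal/mol barrier in free energy (harmonic, 1 atm) above the reactant at its lowest located minimum at ωB97M-V/def2-TZVP//B3LYP-D3(BJ)/def2-SVP in the gas phase.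

The treatment of the low modes is the next choice, and it yields a 34.4 kcal/mol barrier in free energy (low modes after Grimme, 1 atm) above the reactant at its lowest located minimum at ωB97M-V/def2-TZVP//B3LYP-D3(BJ)/def2-SVP in the gas phase. The standard state is the remaining choice, and the two treatments stand at a 34.2 kcal/mol barrier in free energy (harmonic, 1 M) above the reactant at its lowest located minimum at ωB97M-V/def2-TZVP//B3LYP-D3(BJ)/def2-SVP in the gas phase and a 34.4 kcal/mol barrier in free energy (low modes after Grimme, 1 M) above the reactant at its lowest located minimum at ωB97M-V/def2-TZVP//B3LYP-D3(BJ)/def2-SVP in the gas phase.

The starting point of the count is the last choice. A second start gives a 37.3 kcal/mol barrier in electronic energy above the minimum at the reactant end of the path at ωB97M-V/def2-TZVP//B3LYP-D3(BJ)/def2-SVP in the gas phase.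

The step leads to the diene `C=C(/C=C\C)OC(C)=O` and to `O=S=O`. The first number for this end of the path is a 1.2 kcal/mol reaction energy in electronic energy between the minima at the two ends of the path at B3LYP-D3(BJ)/def2-SVP in the gas phase. Beside it stands a 14.7 kcal/mol reaction energy in electronic energy between the minima at the two ends of the path at ωB97M-V/def2-TZVP//B3LYP-D3(BJ)/def2-SVP in the gas phase.

The two products can then part from each other. The step ends at a 20.4 kcal/mol reaction energy in electronic energy between the separate, relaxed molecules of the two sides at ωB97M-V/def2-TZVP//B3LYP-D3(BJ)/def2-SVP in the gas phase. The blind forecast of 12.0 kcal/mol for the reaction energy in electronic energy between the separate, relaxed molecules of the two sides at ωB97M-V/def2-TZVP//B3LYP-D3(BJ)/def2-SVP in the gas phase was 8.4 kcal/mol too low.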